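Which bonds have to be made and broken between the labelled atoms in `[CH:1]#[N+:8][S-:6].C[C:9](c1ncco1)=[O:4]>>C[C@@:9]1(c2ncco2)[CH:1]=[N:8][S:6][O:4]1`, and what barrier does this step have? The step drawn here, read from left to right, is a 1,3-dipolar cycloaddition of a nitrile sulfide to a carbonyl group. This way round is one of two ways in which these two partners could add; calculation alone does not settle which way such partners take in an experiment.

Two bonds have to be made, C1-C9 and S6-O4, and no bond breaks outright. One partner is the nitrile sulfide, a chain of three heavy atoms: C1 bears one hydrogen and a triple bond to N8, N8 carries the formal positive charge, and S6, bonded to N8 alone, carries the formal negative charge. The other partner is a ketone. Its carbonyl carbon C9 bears a methyl group and an oxazole ring, joined through the ring carbon that lies between the ring nitrogen and the ring oxygen, and it has a double bond to O4. The new bond C1-C9 joins the carbon end of the nitrile sulfide to the carbonyl carbon, and the new bond S6-O4 joins its sulfur end to the carbonyl oxygen. C9-O4 drops to a single bond, and C1-N8 drops from a triple to a double bond. The product holds a new five-membered ring, and its formal charges are gone. C9 is now a stereocentre bearing the methyl group, the oxazole ring, C1 and O4, while S6 now bears N8 and O4.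

The class here is one where two molecules meet at the saddle point; the barriers stand above the separated molecules, and B3LYP-D3(BJ)/def2-SVP supplied energies, geometries and harmonic frequencies, for ideal gases at 298.15 K, 1 atm each. A free energy of activation holds more than the electronic barrier: the changes in zero-point energy and thermal enthalpy, and the entropy change times minus the temperature. This step has an electronic barrier of 15.0 kcal/mol; in free energy it stands at 28.0 kcal/mol: a correction of +13.0 kcal/mol. Taken alone the entropy term amounts to +12.6 kcal/mol; joining two freely moving molecules into one unit at the saddle point trades translation and rotation for vibration. Four in five corrections among 52 counted steps of this class fall between +12.3 kcal/mol and +15.1 kcal/mol; the median is +13.8 kcal/mol; the step told here lies inside that range. With only the electronic barrier of a further step in hand: add 13.8 kcal/mol, keep 1.5 kcal/mol as margin; at least four of five counted steps lay inside. For this step the sum is 28.8 kcal/mol, the computed barrier 28.0 kcal/mol: a gap of 0.8 kcal/mol, inside the margin.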